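`C=[C:3]([C:1](O)=[O:7])[CH2:5]N`

Four atoms carry the whole change: C3, C1, O7 and C5 form a ring of four atoms at the saddle point. In the reactant `C=[C:3]([C:1](O)=[O:7])[CH2:5]N`, C5 is the methylene carbon that bears the amino group, and it is bonded to C3. C3 in turn holds the carboxyl carbon C1, whose carbonyl oxygen is O7.

What must happen to reach `C=[C:3]=[C:1](O)[O:7][CH2:5]N`? C5-C3 breaks and C5-O7 forms, so the aminomethyl group passes from carbon to oxygen. As drawn, C1-C3 rises to a double bond and C1-O7 drops to a single bond. C3 then stands between two double bonds.

How high is the saddle point of this shift? One convention comes before any energy: what follows is electronic energy at B3LYP-D3(BJ)/def2-SVP in the gas phase wherever nothing else is named, with each barrier counted from the minimum at the reactant end of the path. On its own geometries the calculation finds an 83.0 kcal/mol barrier in electronic energy above the minimum at the reactant end of the path at B3LYP-D3(BJ)/def2-SVP in the gas phase. Between the two ends it yields a reaction energy in electronic energy between the minima at the two ends of the path at B3LYP-D3(BJ)/def2-SVP in the gas phase that comes to 47.7 kcal/mol.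

What does the dispersion term contribute to this number? With the term left out, the single points return an 82.6 kcal/mol barrier in electronic energy above the minimum at the reactant end of the path at B3LYP/def2-SVP//B3LYP-D3(BJ)/def2-SVP in the gas phase. Put as a shift, at B3LYP-D3(BJ)/def2-SVP, in electronic energy, the D3(BJ) dispersion term moves the barrier, counted from the minimum at the reactant end of the path, by 0.4 kcal/mol, which counts as about the same.

What does the next level make of the same saddle point and minima? The single points there come to an 87.7 kcal/mol barrier in electronic energy above the minimum at the reactant end of the path at M06-2X/def2-TZVP//B3LYP-D3(BJ)/def2-SVP in the gas phase. Against the geometry's own level, set against B3LYP-D3(BJ)/def2-SVP, M06-2X/def2-TZVP//B3LYP-D3(BJ)/def2-SVP raises the barrier, counted from the minimum at the reactant end of the path, by 4.7 kcal/mol, both in electronic energy in the gas phase. For the two ends this level has a reaction energy in electronic energy between the minima at the two ends of the path at M06-2X/def2-TZVP//B3LYP-D3(BJ)/def2-SVP in the gas phase that comes to 45.5 kcal/mol.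

And the remaining level? Its answer for the climb is an 86.4 kcal/mol barrier in electronic energy above the minimum at the reactant end of the path at ωB97M-V/def2-TZVP//B3LYP-D3(BJ)/def2-SVP in the gas phase. Its single points on the end minima lead to a reaction energy in electronic energy between the minima at the two ends of the path at ωB97M-V/def2-TZVP//B3LYP-D3(BJ)/def2-SVP in the gas phase that comes to 48.1 kcal/mol. As for the shift, set against B3LYP-D3(BJ)/def2-SVP, ωB97M-V/def2-TZVP//B3LYP-D3(BJ)/def2-SVP raises the barrier, counted from the minimum at the reactant end of the path, by 3.5 kcal/mol, both in electronic energy in the gas phase.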